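`O=[C:9]1[C@@H:8]2C[C@@H](c3ccc(Br)cc3)[C@@H:5]([CH:6]=[CH:3]2)[O:1]1`

Read as drawn, the reactant is a bicycle with bridgehead carbons C8 and C5, and a para-bromophenyl group stands on the carbon next to C5: `O=[C:9]1[C@@H:8]2C[C@@H](c3ccc(Br)cc3)[C@@H:5]([CH:6]=[CH:3]2)[O:1]1>>O=[C:9]=[O:1].Brc1ccc([C@@H]2C[CH:8]=[CH:3][CH:6]=[CH:5]2)cc1`. The step drawn here, read from left to right, is a retro-Diels-Alder loss of carbon dioxide from the bicyclic adduct of a 2-pyrone and an alkene. Three two-atom bridges join C8 to C5, and they share no atoms other than these two bridgeheads. One bridge is the ester group, with the carbonyl carbon C9 bonded to C8 and the ring oxygen O1 bonded to C5. A second bridge is the alkene, in which C3 is bonded to C8 and C6 is bonded to C5, and each of these two alkene carbons bears one hydrogen. The third bridge is saturated: a methylene group on C8, then the carbon with the para-bromophenyl group, which is bonded to C5. C8 and C5 each bear one hydrogen as well. C9 bears no hydrogen, and its carbonyl oxygen has no other bonding partner. The aryl group stands on none of the atoms C3, C5, C6, C8 or C9, and the bromine stands on the benzene ring, para to the attachment of that ring.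

Each pair of bridges closes a six-membered ring, so the bicycle holds three such rings. C8, C9, O1, C5, C6 and C3 make up one of them, and all six of its bonds change in the step. Two of these bonds break: C8-C9 and C5-O1. O1-C9 rises to a double bond. C3-C6 drops to a single bond, while C8-C3 and C6-C5 each rise to a double bond. What is new is `O=[C:9]=[O:1]`, in which C9 bears two doubly bonded oxygen atoms, and `Brc1ccc([C@H]2[CH:5]=[CH:6][CH:3]=[CH:8]C2)cc1`, a monocyclic six-membered carbocycle with a diene running from C8 to C5. Both barriers count from the reactant at its lowest located minimum, at B3LYP-D3(BJ)/def2-SVP, with geometries and harmonic frequencies of that level, as an ideal gas at 298.15 K and 1 atm; in this class one molecule passes through the saddle point. A Gibbs free energy of activation adds to the electronic barrier the changes in zero-point energy, thermal enthalpy and, times minus the temperature, entropy. A correction of -3.3 kcal/mol leads from 31.6 kcal/mol in electronic energy to 28.3 kcal/mol in free energy. One molecule keeps its translation and nearly all its rotation: the entropy term alone comes to -1.1 kcal/mol. Four in five of 59 counted reactions of the class show a correction from -3.6 kcal/mol to -2.7 kcal/mol, median -3.1 kcal/mol; here it lies inside that range. What to try on a further reaction of the class: take off 3.1 kcal/mol, allow a margin of 0.5 kcal/mol; at least four cases in five stayed inside that. Here: 28.5 kcal/mol with the median correction, 28.3 kcal/mol by the calculation: 0.2 kcal/mol apart, inside the margin.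

How often such an estimate holds was counted on some computed cases of the class; for further cases it may hold less often.

With the geometries unchanged, a better level, ωB97M-V/def2-TZVP, gives this step an electronic barrier of 38.6 kcal/mol.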